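`Cl[C:3]1=[CH:8][CH:4]=[CH:2]C1.COC(=O)[CH:1]=[CH2:5]`

Let us start with the bonds. C3-C5 forms and C2-C1 forms, and these are the two new bonds between `Cl[C:3]1=[CH:8][CH:4]=[CH:2]C1` and `COC(=O)[CH:1]=[CH2:5]`. Within the five-membered ring, C3-C8 drops to a single bond, C4-C2 drops to a single bond, and C8-C4 rises to a double bond. In the acrylate, C5-C1 drops to a single bond. The chlorine stands on C3 and the ester group on C1. At the saddle point the reacting atoms form a ring of six, and the approach we draw here is the exo one, giving `COC(=O)[C@H]1C[C@]2(Cl)C=C[C@H]1C2`.

How high is this saddle point, and how many different answers can we honestly write beside it? We need a convention before any energy goes on the board: unless something else is named, an energy here is an electronic energy at ωB97M-V/def2-TZVP on geometries from B3LYP-D3(BJ)/def2-SVP in the gas phase, and a barrier is counted from the separated molecules. With that fixed, we write down a barrier in electronic energy above the separated molecules at ωB97M-V/def2-TZVP//B3LYP-D3(BJ)/def2-SVP in the gas phase that comes to 13.2 kcal/mol.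

Now we change the kind of energy, one step at a time. With the vibrational ground state included we have a barrier in electronic energy with zero-point energy above the separated molecules at ωB97M-V/def2-TZVP//B3LYP-D3(BJ)/def2-SVP in the gas phase that comes to 15.1 kcal/mol. The enthalpy of activation is the difference in enthalpy between the saddle point and the starting molecules, thermal terms included. Here the calculation finds a barrier in enthalpy above the separated molecules at ωB97M-V/def2-TZVP//B3LYP-D3(BJ)/def2-SVP in the gas phase that comes to 14.3 kcal/mol. What does the free energy make of it? For the same saddle point we get a barrier in free energy (harmonic, 1 atm) above the separated molecules at ωB97M-V/def2-TZVP//B3LYP-D3(BJ)/def2-SVP in the gas phase that comes to 28.6 kcal/mol. Seen as a shift, going from electronic energy to free energy (harmonic, 1 atm) at B3LYP-D3(BJ)/def2-SVP in the gas phase raises the barrier, counted from the separated molecules, by 15.4 kcal/mol. Treating the soft vibrations differently, we arrive at a barrier in free energy (low modes after Grimme, 1 atm) above the separated molecules at ωB97M-V/def2-TZVP//B3LYP-D3(BJ)/def2-SVP in the gas phase that comes to 29.1 kcal/mol.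

Next we keep the geometries and change the level: the barrier in electronic energy above the separated molecules in the gas phase, always with the saddle point and the minima on both sides as optimised at B3LYP-D3(BJ)/def2-SVP, comes to 7.2 kcal/mol at B3LYP-D3(BJ)/def2-SVP, 17.0 kcal/mol at B3LYP/6-31G(d), 13.6 kcal/mol at ωB97X-D/6-311+G(d,p) and 13.2 kcal/mol at ωB97M-V/def2-TZVP. Against the geometry's own level, going from B3LYP-D3(BJ)/def2-SVP to B3LYP/6-31G(d)//B3LYP-D3(BJ)/def2-SVP, in electronic energy in the gas phase, raises the barrier, counted from the separated molecules, by 9.8 kcal/mol, and going from B3LYP-D3(BJ)/def2-SVP to ωB97X-D/6-311+G(d,p)//B3LYP-D3(BJ)/def2-SVP, in electronic energy in the gas phase, raises the barrier, counted from the separated molecules, by 6.4 kcal/mol.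

Then the medium. For acetonitrile, going from the gas phase to the SMD (solvation model based on density) continuum model of acetonitrile at B3LYP-D3(BJ)/def2-SVP, in electronic energy, raises the barrier, counted from the separated molecules, by 1.1 kcal/mol. For toluene, going from the gas phase to the SMD (solvation model based on density) continuum model of toluene at B3LYP-D3(BJ)/def2-SVP, in electronic energy, raises the barrier, counted from the separated molecules, by 1.2 kcal/mol.

One entry is left on the board, the other standard state, and there the computed value is a barrier in free energy (low modes after Grimme, 1 M) above the separated molecules at ωB97M-V/def2-TZVP//B3LYP-D3(BJ)/def2-SVP in the gas phase that comes to 27.2 kcal/mol.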